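Which bonds have to be made and broken between the labelled atoms in `[cH:8]1[cH:11][n:7][n:4][cH:2][n:1]1.CC(=O)N[C:3](C)=[CH2:10]>>CC(=O)N[C@@:3]1(C)[C@H:2]2[N:4]=[N:7][C@H:11]([CH:8]=[N:1]2)[CH2:10]1`? The step drawn here, read from left to right, is a Diels-Alder reaction of an azine with an alkene. Two new bonds are needed, C11-C10 and C2-C3. No bond breaks as drawn; every other change is one of bond order.

The azine `[cH:8]1[cH:11][n:7][n:4][cH:2][n:1]1` is a six-membered ring of three carbon and three nitrogen atoms, running C8, C11, N7, N4, C2, N1 and back to C8. N7 and N4 are neighbours, N1 stands alone between C2 and C8, and each of the three ring carbons carries one hydrogen. C11 and C2 are the ring atoms that take up the new bonds, and two ring atoms separate them on either side: N7 and N4 on one, C8 and N1 on the other.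

The alkene `[CH2:10]=[C:3](C)NC(C)=O` has its double bond between C3 and C10. C10 is a methylene end with two hydrogens. C3 carries a methyl group and the nitrogen of an acetamide group, and that nitrogen keeps its hydrogen. C3 is joined to C2, and C10 is joined to C11.

Within the alkene unit, C10-C3 drops to a single bond. In the azine, C11-N7 drops to a single bond, N4-C2 drops to a single bond, C8-C11 drops to a single bond and C2-N1 drops to a single bond. N7-N4 rises to a double bond, and C8-N1 rises to a double bond.

The product `CC(=O)N[C@:3]1(C)[CH2:10][C@H:11]2[CH:8]=[N:1][C@@H:2]1[N:4]=[N:7]2` is bicyclic: C2 and C11 are bridgeheads, each with one hydrogen, linked by three bridges of two atoms each. All three azine nitrogens stay in it, and C3 now carries four groups with no hydrogen.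

On geometries from B3LYP-D3(BJ)/def2-SVP throughout: electronic energies in the gas phase, with barriers from the separated molecules. From B3LYP/def2-SVP to B3LYP-D3(BJ)/def2-SVP this step's barrier goes from 26.6 kcal/mol to 15.9 kcal/mol: by -10.7 kcal/mol. Over 221 steps of the class, computed alike, that change has a median of -10.9 kcal/mol; its middle eight tenths run from -12.2 kcal/mol to -9.5 kcal/mol: this step lies inside that span. The barrier at B3LYP/def2-SVP with the class's median added came within 1.4 kcal/mol of the barrier at B3LYP-D3(BJ)/def2-SVP in eight of ten or more of these steps: allow for as much on a next step of the class. For this step the sum is 15.7 kcal/mol and the barrier at B3LYP-D3(BJ)/def2-SVP 15.9 kcal/mol: 0.2 kcal/mol apart, within the allowance.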